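Take the reaction as drawn, `FC(F)[C@@H:2]([CH:5]=[CH2:6])[O:7][C:3]#[N:1]>>FC(F)/[CH:2]=[CH:5]/[CH2:6][N:1]=[C:3]=[O:7]`: N1-C6 is the bond to make and O7-C2 the bond to break. As drawn, from left to right, this step is a [3,3]-sigmatropic rearrangement of an allylic cyanate or thiocyanate to an isocyanate or isothiocyanate. The reactant is an open-chain cyanate with one stereocentre, C2. That carbon carries four different groups: a hydrogen, a difluoromethyl group, the vinyl group made up of C5 and C6, and O7. O7 links C2 to C3. C3 bears no hydrogen; it is joined to O7 on one side and to N1 by a triple bond on the other. N1 stands at the end of the chain and bears nothing else. At the other end of the reacting chain, C5 bears one hydrogen and is doubly bonded to C6, a terminal methylene with two hydrogens. N1 and C6 are therefore the two atoms that have to be joined.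

Four further bonds change order as drawn. C3-O7 rises to a double bond, and N1-C3 drops to a double bond. C2-C5 rises to a double bond, and C5-C6 drops to a single bond. At the transition state the reacting atoms N1, C3, O7, C2, C5 and C6 form a ring of six atoms. The difluoromethyl group stays on C2, and its own bonds are the same on both sides of the reaction.

The product is an isocyanate with a new N1-C6 bond and a new double bond between C2 and C5, drawn trans. C2 now bears a hydrogen and the difluoromethyl group at that double bond, C6 is a methylene carrying N1, and O7 is the terminal oxygen on C3.

Electronic energies in the gas phase, barriers from the reactant at its lowest located minimum; both levels on geometries from B3LYP-D3(BJ)/def2-SVP. The barrier of this step: 21.4 kcal/mol at M06-2X/def2-TZVP; 18.9 kcal/mol at ωB97M-V/def2-TZVP; the move, -2.5 kcal/mol. In its class, 165 steps computed alike, the same change comes to -2.2 kcal/mol in the median and to between -2.8 kcal/mol and -1.1 kcal/mol in eight of ten: this step lies inside that span. For a next step of this class computed alike: add the class's median to the barrier at M06-2X/def2-TZVP and allow for 1.1 kcal/mol: so near the sum came to the barrier at ωB97M-V/def2-TZVP in eight of ten or more of these steps. This step's own sum, 19.2 kcal/mol, misses its barrier at ωB97M-V/def2-TZVP by 0.3 kcal/mol: within the allowance.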